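The bonds that have to be made and broken are named by the atom labels of the reaction `COC[CH2:8][OH:1].C[CH:9]=[O:3]>>COC[CH:8]=[O:1].C[CH2:9][OH:3]`. As drawn, from left to right, this step is an uncatalysed transfer of two hydrogens from an alcohol to a carbonyl group. Two neutral molecules stand on the left, and neither contains a ring. The alcohol `COC[CH2:8][OH:1]` is an open chain: a methyl group, an ether oxygen, a methylene carbon, the alcohol carbon C8 and the hydroxyl oxygen O1. C8 bears O1, H8, another hydrogen that stays in place, and the methylene carbon that joins it to the ether oxygen. O1 bears C8 and H1. The carbonyl partner `C[CH:9]=[O:3]` is acetaldehyde, in which C9 bears a methyl group, one hydrogen and the doubly bonded oxygen O3. The ether oxygen is attached neither to C8 nor to O1, and one methylene carbon lies between it and C8. H8-C8 and O1-H1 break. H8-C9 and H1-O3 form. H8 thus passes from carbon to carbon, and H1 passes from oxygen to oxygen. C8-O1 rises to a double bond, and C9-O3 drops to a single bond. Every carbon-carbon bond and both carbon-oxygen bonds of the ether stay as drawn. On the right stand methoxyacetaldehyde `COC[CH:8]=[O:1]`, in which C8 now bears one hydrogen and the doubly bonded O1, and ethanol `C[CH2:9][OH:3]`, in which C9 now carries the former H8 and O3 now carries the former H1. Gas phase, electronic energies, barriers from the separated molecules; the geometries come from B3LYP-D3(BJ)/def2-SVP. Between B3LYP/def2-SVP and B3LYP-D3(BJ)/def2-SVP this step's barrier moves by -3.9 kcal/mol: from 26.1 kcal/mol to 22.2 kcal/mol. Its class, 123 steps computed alike, has a median of -4.9 kcal/mol for that change, with eight of ten from -6.3 kcal/mol to -3.9 kcal/mol: this step lies at the upper edge of that span. A next step of this class computed alike: its barrier at B3LYP/def2-SVP plus the class's median, give or take 1.4 kcal/mol, is what to expect at B3LYP-D3(BJ)/def2-SVP: it held in eight of ten or more of these steps. On this step itself 26.1 kcal/mol with the median added gives 21.2 kcal/mol, 1.0 kcal/mol from the 22.2 kcal/mol at B3LYP-D3(BJ)/def2-SVP: within that allowance; with nothing added the two barriers lie 3.9 kcal/mol apart; this step is one of the 123 steps counted. On the same geometries the more reliable ωB97M-V/def2-TZVP gives this step a barrier of 30.7 kcal/mol.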